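`[C:8]([N:4]1[CH2:1]CN(C[C@H:5]1[c:7]1[nH:2]c(c(O)c(n1)C(NCc1ccc(F)cc1)=O)=O)C)(=[O:6])[CH3:3]`

An acetyl group, holding the carbonyl oxygen O6 and the methyl carbon C3 on C8, and the piperazine ring carbons C1 and C5 sit around the moving part of `[C:8]([N:4]1[CH2:1]CN(C[C@H:5]1[c:7]1[nH:2]c(c(O)c(n1)C(NCc1ccc(F)cc1)=O)=O)C)(=[O:6])[CH3:3]`. The step is a rotation about the bond from carbon to nitrogen of a tertiary amide. Taking the piperazine as the frame, the turn swings O6 and C3 about C8-N4, past C1 and C5. C1 is an unsubstituted ring methylene, whereas C5 is a stereocentre that bears the pyrimidinone ring through C7, and the ring nitrogen beside C7 carries the hydrogen H2. The other piperazine nitrogen holds a methyl group, and the pyrimidinone also carries a hydroxyl group, a ring carbonyl and a fluorobenzyl amide, all remote from N4. The source of both energies and geometries is a neural network potential named OrbMol v2. The drawing leaves several matters open. Which ring carbon faces O6 at each end of the turn? What happens to C8-N4, to the carbonyl and to the geometry at N4 on the way up? Where does H2 go relative to O6 and N4, and does the pyrimidinone stay in place? How much energy does the passage take?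

C5 and C1 trade places: C5 is on the side of O6 at the outset, C1 at the finish. The torsion angle O6-C8-N4-C1 passes from about -165° at the outset to 64° at the top and to about 0° at the finish, and the dihedral angle O6-C8-N4-C5 is about 0° at the outset, -64° at the top and about -175° at the finish. At the top C5 and C1 straddle the carbonyl plane and lean toward O6. C8-N4 is 1.36 Å at the outset, 1.45 Å at the top and 1.38 Å at the finish. The total of the bond angles around N4 moves from 359° through about 335° at the top to 360°. C8-O6 is 1.23 Å at the outset, 1.20 Å at the top and 1.22 Å at the finish, and at the outset C8-C3 is 1.51 Å, at the top 1.50 Å, at the finish 1.51 Å. Turning to the pyrimidinone, the contact H2···O6 moves from 2.0 Å through 4.4 Å at the top to 3.5 Å, and the contact H2···N4 is 2.8 Å at the outset, 2.2 Å at the top and 2.3 Å at the finish. C5-C7 turns as well on the way. OrbMol v2 aims to copy ωB97M-V/def2-TZVPD. Those geometries lie on the path whose energies come next. The measure is gas-phase electronic energy, from the starting minimum. The turn passes over a saddle point 17.3 kcal/mol above the start, and the final form faces a barrier of 14.3 kcal/mol for the way back. The path was traced from one initial conformer. Counted from the start, the final form is 3.0 kcal/mol higher. Just one of the two paths over the top was calculated.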